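`COc1ccccc1[C:4]([S:9][CH2:6][CH:8]=[CH2:2])=[CH2:5]`

Question: how high is the barrier of the step below at each of four levels of theory, and how far do the other levels differ from the level at which the geometry was found?

Start with the groups on the reacting atoms. In the reactant, C4 carries an aryl ring with a methoxy group on the ring carbon next to the point of attachment. C4 is also joined to S9 and, by a double bond, to the methylene end C5. S9 carries an allyl group: C6 is bonded to S9, C8 stands next to it, and C2 is the terminal methylene joined to C8 by a double bond. The step is drawn as `COc1ccccc1[C:4]([S:9][CH2:6][CH:8]=[CH2:2])=[CH2:5]>>COc1ccccc1[C:4](=[S:9])[CH2:5][CH2:2][CH:8]=[CH2:6]`. The step drawn here, read from left to right, is a Claisen-type [3,3]-sigmatropic rearrangement of an allyl vinyl or allyl aryl ether, sulfide or amine.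

Reading the two sides against each other, C5-C2 forms and S9-C6 breaks. C4-S9 rises to a double bond and C5-C4 drops to a single bond. Likewise, C6-C8 rises to a double bond and C8-C2 drops to a single bond. At the saddle point the reacting atoms form a ring of six atoms, with a boat shape.

The saddle point and the minima on both sides were optimised at B3LYP-D3(BJ)/def2-SVP in gas phase, and every other level is a single point on those geometries. Two questions are open. What barrier does each level give, and what reaction energy?

For the energies, unless something else is named, an energy here is an electronic energy at B3LYP-D3(BJ)/def2-SVP in the gas phase and a barrier is counted from the reactant at its lowest located minimum. The optimisation level itself gives a 23.9 kcal/mol barrier at B3LYP-D3(BJ)/def2-SVP in the gas phase, in electronic energy, above the reactant at its lowest located minimum. The first single point yields a 28.8 kcal/mol barrier at M06-2X/6-311+G(d,p)//B3LYP-D3(BJ)/def2-SVP in the gas phase, in electronic energy, above the reactant at its lowest located minimum. The second yields a 31.8 kcal/mol barrier at ωB97M-V/def2-TZVP//B3LYP-D3(BJ)/def2-SVP in the gas phase, in electronic energy, above the reactant at its lowest located minimum. The third yields a 30.5 kcal/mol barrier at ωB97X-D/def2-SVP//B3LYP-D3(BJ)/def2-SVP in the gas phase, in electronic energy, above the reactant at its lowest located minimum.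

Now the product against the reactant, in the same order of levels. The calculation begins with a -5.6 kcal/mol reaction energy at B3LYP-D3(BJ)/def2-SVP in the gas phase, in electronic energy, between the reactant and the product, each at its lowest located minimum. The first single point has a -3.6 kcal/mol reaction energy at M06-2X/6-311+G(d,p)//B3LYP-D3(BJ)/def2-SVP in the gas phase, in electronic energy, between the reactant and the product, each at its lowest located minimum. The second has a -2.7 kcal/mol reaction energy at ωB97M-V/def2-TZVP//B3LYP-D3(BJ)/def2-SVP in the gas phase, in electronic energy, between the reactant and the product, each at its lowest located minimum. The third has a -6.3 kcal/mol reaction energy at ωB97X-D/def2-SVP//B3LYP-D3(BJ)/def2-SVP in the gas phase, in electronic energy, between the reactant and the product, each at its lowest located minimum.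

That leaves the shift of each barrier against the level of the geometry, again in the same order. For the first single point, set against B3LYP-D3(BJ)/def2-SVP, M06-2X/6-311+G(d,p)//B3LYP-D3(BJ)/def2-SVP raises the barrier, counted from the reactant at its lowest located minimum, by 4.9 kcal/mol; both barriers are in electronic energy in the gas phase. Turning to the second, set against B3LYP-D3(BJ)/def2-SVP, ωB97M-V/def2-TZVP//B3LYP-D3(BJ)/def2-SVP raises the barrier, counted from the reactant at its lowest located minimum, by 7.9 kcal/mol; both barriers are in electronic energy in the gas phase. For the third, set against B3LYP-D3(BJ)/def2-SVP, ωB97X-D/def2-SVP//B3LYP-D3(BJ)/def2-SVP raises the barrier, counted from the reactant at its lowest located minimum, by 6.6 kcal/mol; both barriers are in electronic energy in the gas phase.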